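`[Pd+:3](<-[OH:6][B-:2](O)([c:1]1ccc(F)cc1)O)(<-[P:5](c1ccccc1)(c1ccccc1)c1ccccc1)[c:4]1n(c(nc1C)C)-c1cc(c2nc(O)ccc2c1)C`

Both sides of the step keep the imidazole ring on Pd3 through C4, and that ring carries methyl groups on its carbons and, on nitrogen, a fused bicyclic aromatic unit bearing a methyl group and a hydroxyl group. Both sides also keep O6 bonded to Pd3 and to B2.

`[Pd+:3](<-[OH:6][B-:2](O)([c:1]1ccc(F)cc1)O)(<-[P:5](c1ccccc1)(c1ccccc1)c1ccccc1)[c:4]1n(c(nc1C)C)-c1cc(c2nc(O)ccc2c1)C>>[Pd:3]([c:4]1c(C)nc(C)n1-c1cc2c(c(c1)C)nc(cc2)O)(<-[P:5](c1ccccc1)(c1ccccc1)c1ccccc1)([c:1]1ccc(cc1)F)<-[OH:6][B:2](O)O`

The neural network potential OrbMol v2 supplied the energies and geometries. Pd3 carries triphenylphosphine through P5. In the drawing of the first species, B2 holds the fluorophenyl ring through C1, together with O6 and hydroxyl groups, and it bears the negative charge while Pd3 bears the positive one. In the drawing of the second species, B2 holds only oxygen atoms, and the fluorophenyl ring sits on a neutral Pd3.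

What happens here is a transmetalation from a bound boronate. Pd3-C1 forms and C1-B2 breaks. The group in motion is the fluorophenyl ring, and the phosphine and the imidazole ring stay in place on the metal.

Is C1 attached to boron alone before the step begins? The drawing leaves it out, but C1 bridges B2 and Pd3 from the start. How do the groups on Pd3 sit as the ring crosses? At the saddle point the four atoms on Pd3 pair off, C1 across from P5 and O6 across from C4. The angle C4-Pd3-O6 goes from 173° through 169° in the transition state to 179°.

How far has the transfer gone at the saddle point? At the saddle point Pd3-C1 is 2.14 Å; it is 2.37 Å at the start and 2.04 Å at the end. C1-B2 goes from 1.65 Å at the start to 1.98 Å at the saddle. The angle Pd3-C1-B2 is 85° at the start and 77° in the transition structure.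

What happens to the link through O6? Pd3-O6 is 2.11 Å at the start and 2.15 Å in the transition state. B2-O6 moves from 1.55 Å at the start to 1.48 Å in the transition structure and to 1.39 Å at the end. How does the geometry at boron respond? The sum of the three oxygen-boron-oxygen angles at B2 reads 343° at the saddle, against 329° at the start and 360° at the end.

What does the crossing cost? Gas-phase electronic energy is meant, measured from the starting minimum, where nothing else is named. The path passes through a saddle point 9.7 kcal/mol above the start in electronic energy and has a barrier of 10.0 kcal/mol in free energy at 298 K, low modes treated after Grimme. The barrier is that of one starting conformer. The step ends 11.2 kcal/mol below its start in electronic energy, and the free energy of the step at 298 K comes to -11.4 kcal/mol. The potential aims to copy ωB97M-V with def2-TZVPD. The reverse direction faces a barrier of 20.9 kcal/mol in electronic energy for the way back. No further arrangement of the groups round palladium was computed.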